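`CO[B:1](OC)[CH2:9]/[CH:6]=[CH:2]/C.FC[CH:8]=[O:7]`

Groups first. Boron B1 carries two methoxy groups and a butenyl chain, bound through the methylene carbon C9; the chain runs on to the alkene carbons C6 and C2, and C2 bears a methyl group and one hydrogen. The other molecule has a fluoromethyl group and one hydrogen on its carbonyl carbon C8, with O7 as the carbonyl oxygen. As drawn: `CO[B:1](OC)[CH2:9]/[CH:6]=[CH:2]/C.FC[CH:8]=[O:7]>>CO[B:1](OC)[O:7][C@@H:8](CF)[C@H:2](C)[CH:6]=[CH2:9]`. As drawn, from left to right, this step is an allylboration of an aldehyde. Two bonds form: C2-C8 joins the methyl-bearing alkene carbon of the chain to the carbonyl carbon, and B1-O7 joins boron to the carbonyl oxygen. C9-B1 breaks. In the chain, C2-C6 drops to a single bond and C6-C9 rises to a double bond. O7-C8 drops to a single bond. C2 and C8 each carry four different groups in the product, and the drawing fixes a configuration at each. At the saddle point the reacting atoms B1, O7, C8, C2, C6 and C9 form a ring of six atoms, in a boat shape. A barrier is counted from the separated molecules; the structures are the gas-phase ones throughout, and a solvent model is laid on them in single-point calculations; every barrier here is an electronic energy at B3LYP-D3(BJ)/def2-SVP. For this step the calculation gives a barrier of 3.6 kcal/mol in the gas phase and of 4.3 kcal/mol in a conductor-like polarizable continuum model of toluene; that makes a shift of +0.7 kcal/mol. Among the steps counted for the class, 56 in all, the shifts centre on a median of +0.7 kcal/mol, with eight of ten inside +0.4 kcal/mol to +1.3 kcal/mol; this step is one of the counted; it lies within that span. Where a further step of this class comes in, the barrier in the gas phase plus 0.7 kcal/mol serves as the estimate of the one in the conductor-like model of toluene; the margin that goes with the estimate is 0.6 kcal/mol, the farthest that the span runs from its median; the margin is on the shift alone, not on how true the continuum model is; at 0.6 kcal/mol the margin is over half of the median's 0.7 kcal/mol: the rule says which way the barrier shifts rather than how far. Put to this step, the rule gives 3.6 kcal/mol plus 0.7 kcal/mol, or 4.3 kcal/mol: to the tenth the barrier computed in the conductor-like model of toluene; with nothing added the gap would be 0.7 kcal/mol. With the geometries unchanged, a better level, ωB97M-V/def2-TZVP, gives this step a gas-phase barrier of 11.5 kcal/mol.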